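Which bonds have to be made and broken can be read from the labels of `O=[C:7]=[CH2:5].C(c1cccs1)=[C:6]=[O:8]>>O=[C:7]1[CH2:5]/[C:6](=C/c2cccs2)[O:8]1`. Two bonds form, C5-C6 and C7-O8. C5-C7 drops to a single bond, and C6-O8 drops to a single bond. In `[CH2:5]=[C:7]=O`, C5 is the methylene end of the ketene and C7 is the carbon that carries the oxygen. In `[O:8]=[C:6]=Cc1cccs1`, C6 is the carbon that carries O8, and its neighbour on the other side bears the thienyl group. The product `O=[C:7]1[CH2:5]/[C:6](=C/c2cccs2)[O:8]1` contains a four-membered ring. C5 links C7 to C6 in that ring, and O8 closes the other side by joining C6 to C7. Outside the ring, C7 carries its carbonyl oxygen, and C6 stands in a double bond to the carbon that bears the thienyl group. The step drawn here, read from left to right, is a [2+2] cycloaddition of two ketenes to a 4-alkylidene beta-lactone (the diketene type).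

The saddle point and the minima on both sides were optimised at B3LYP-D3(BJ)/def2-SVP, and every other level named below is a single point on those geometries. Three questions are open. How high does the saddle point lie above the two separate ketenes at the level of the geometry? How much energy separates the product from those ketenes? What do the single points give for this same saddle point, and how far do their barriers lie from the barrier at the level of the geometry?

Unless something else is named, an energy here is an electronic energy at B3LYP-D3(BJ)/def2-SVP in the gas phase and a barrier is counted from the separated molecules. For the saddle point, the calculation finds a barrier of 13.9 kcal/mol at B3LYP-D3(BJ)/def2-SVP in the gas phase, in electronic energy, above the separated molecules. The overall step comes with a reaction energy of -30.8 kcal/mol at B3LYP-D3(BJ)/def2-SVP in the gas phase, in electronic energy, between the separate, relaxed molecules of the two sides.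

The next level to take up is M06-2X/6-311+G(d,p). Its single point on the saddle point yields a barrier of 17.6 kcal/mol at M06-2X/6-311+G(d,p)//B3LYP-D3(BJ)/def2-SVP in the gas phase, in electronic energy, above the separated molecules. For the overall step, its single points yield a reaction energy of -28.9 kcal/mol at M06-2X/6-311+G(d,p)//B3LYP-D3(BJ)/def2-SVP in the gas phase, in electronic energy, between the separate, relaxed molecules of the two sides. Set against the level of the geometry, from B3LYP-D3(BJ)/def2-SVP to M06-2X/6-311+G(d,p)//B3LYP-D3(BJ)/def2-SVP the barrier, counted from the separated molecules, rises by 3.7 kcal/mol; both barriers are in electronic energy in the gas phase.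

The remaining level is ωB97M-V/def2-TZVP, with a different functional and a different basis set. The saddle point here comes out with a barrier of 17.7 kcal/mol at ωB97M-V/def2-TZVP//B3LYP-D3(BJ)/def2-SVP in the gas phase, in electronic energy, above the separated molecules. The overall step here comes out with a reaction energy of -30.2 kcal/mol at ωB97M-V/def2-TZVP//B3LYP-D3(BJ)/def2-SVP in the gas phase, in electronic energy, between the separate, relaxed molecules of the two sides. Set once again against the level of the geometry, from B3LYP-D3(BJ)/def2-SVP to ωB97M-V/def2-TZVP//B3LYP-D3(BJ)/def2-SVP the barrier, counted from the separated molecules, rises by 3.8 kcal/mol; both barriers are in electronic energy in the gas phase.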